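Let us begin at the reactant end of the path, before any bond has started to change. You have the whole step in front of you: `CC(C)[C:8]1=[CH:9][CH2:5][S:7](=O)(=O)[C@H:6]1C>>CC(C)/[C:8]([CH:9]=[CH2:5])=[CH:6]/C.O=[S:7]=O`. As drawn, from left to right, this step is a cheletropic loss of sulfur dioxide from a 3-sulfolene to a diene.

What are you holding at this end? One molecule, `CC(C)[C:8]1=[CH:9][CH2:5][S:7](=O)(=O)[C@H:6]1C`, built on a five-membered ring. Walk round that ring and call out what each atom carries. Start at sulfur: S7 bears two oxygens, doubly bonded as drawn, and it has two ring neighbours, C5 and C6. C5 is a methylene carbon with two hydrogens and no other group. Its next neighbour is C9, which carries one hydrogen and is joined by a double bond to C8. C8 carries the isopropyl group. From C8 a single bond runs to C6, which holds a hydrogen and a methyl group and is drawn as a stereocentre. So the two carbons bonded to sulfur differ as drawn: one is a bare methylene, the other a methyl-bearing ring carbon next to the isopropyl-bearing C8.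

Now, what has to change? Two bonds break, C5-S7 and C6-S7. What does that release? S7 goes off with its two oxygens as sulfur dioxide, `O=S=O`. And what becomes of the carbons? Four of them remain as a chain, C5, C9, C8 and C6, the chain of the diene `[CH2:5]=[CH:9]/[C:8](=[CH:6]\C)C(C)C`. Three bonds in that chain change order, and the drawn structures show each one. C5-C9 rises to a double bond. C8-C6 rises to a double bond. C9-C8 drops to a single bond. The double bond in the middle of the chain is gone, and one stands at each end of it. Where do the groups end up? The isopropyl group stays on C8, an inner carbon of the diene, and the methyl group stays on C6, at one end of the diene. C5 is the other end, a methylene carbon with its two hydrogens, and C9 keeps its one hydrogen.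

How far a bond has come means the share that it has made of its change in Wiberg bond order between the path's two ends; energies are electronic, at B3LYP-D3(BJ)/def2-SVP, in the gas phase, counted from the minimum at the reactant end of the path. The barrier comes to 22.2 kcal/mol, the reaction energy to +2.1 kcal/mol. The saddle point in numbers: C5-S7 2.46 Å (bond order 0.28) and C6-S7 2.26 Å (bond order 0.37). On the mean the two breaking bonds have come 58% of their way at the saddle point; the 408 steps of its class computed alike show a median of 54%, eight of ten between 50% and 58%: this step lies at the upper edge of that span, within a point of its end. Of these steps the half with a reaction energy of +1.1 kcal/mol or under has its saddle points at a median of 54%, the other half at 55%: within a point of each other: in this class the two halves do not part; this step is of the half with the higher reaction energies. Three classes, computed alike and ordered by their median reaction energies, each with that median and, behind it, the median of how far the bonds have come at its saddle points: a Diels-Alder reaction with an alkyne as the dienophile, 78 steps: -54.9 kcal/mol, 29%; a [2+2] cycloaddition of two ketenes to a cyclobutane-1,3-dione, 68 steps: -27.8 kcal/mol, 39%; this step's class, 408 steps: +1.1 kcal/mol, 54%. A next step of this step's class has 4 points to allow for around the class's median: eight of ten or more of its steps keep within that. With the geometries unchanged, a better level, ωB97M-V/def2-TZVP, gives this step a barrier of 37.7 kcal/mol and a reaction energy of +15.8 kcal/mol. At ωB97M-V/def2-TZVP the median reaction energy for this step's class would be about +14 kcal/mol in place of +1.1 kcal/mol.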